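The bonds to make in `c1c(OC)c(cc2[C@H](/C=C/c3ccccc3)N(C[CH:5]=[CH2:7])CCc12)OC.c1(ccc(cc1)[C:1]#[N+:2][O-:4])F>>C(=C\c1ccccc1)/[C@H]1c2c(cc(c(c2)OC)OC)CCN1C[C@H:5]1[O:4][N:2]=[C:1](c2ccc(F)cc2)[CH2:7]1` are C7-C1 and C5-O4, and both of them form in this one step. Nothing drawn breaks outright. C7-C5 becomes a single bond, and C1-N2 drops to a double bond. N2-O4 is drawn as a single bond on both sides.

This is a cycloaddition of a nitrile oxide to a terminal alkene.

Now the neighbours of the reacting atoms. The substrate brings C5 and C7, the two carbons of its terminal alkene. C7 is a bare methylene end, and C5 carries a methylene group that ties it to the ring nitrogen. The fluorophenyl nitrile oxide brings C1, N2 and O4. C1 carries the fluorophenyl ring, and O4 is bonded to N2 alone. The substrate's other alkene, the one bearing the phenyl ring, is drawn unchanged, and so are its two methoxy groups. In the product C7 is joined to C1 and C5 to O4, so a ring closes through N2. That new ring is five-membered.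

A few things cannot be read off the drawing. How close do the reacting atoms get at the transition state? How much bonding is there between them? Which molecule gives up charge? What does the step cost, and what does it give back? The origin of energies and structures is OrbMol v2 (a neural network potential). The potential imitates ωB97M-V with def2-TZVPD. Geometries and energies both carry a correction from a small network trained on related steps at the potential's target DFT level.

The transition state has 2.18 Å for C7-C1 and 2.31 Å for C5-O4 at the transition state. The finished ring has C7-C1 of length 1.50 Å at the product end and a C5-O4 distance of 1.45 Å at the path's product end.

To judge the bonding, note that GFN2-xTB gave the Wiberg bond orders and the charges. The two new bonds show a bond order of 0.27 for C7-C1 at the saddle point and a bond order of 0.18 for C5-O4. The bonds present in the reactants show a bond order of 1.69 for C7-C5, a bond order of 2.06 for C1-N2 and a bond order of 1.37 for N2-O4.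

Which way does the charge go? The substrate has given up electron density at the transition state, and the fluorophenyl nitrile oxide has taken up electron density at the saddle point.

That leaves the energy, which is what I care about when planning a reaction. For these numbers, the scale is gas-phase electronic energy, from the isolated molecules.

How high is the climb? The calculation yields a barrier that comes to 6.1 kcal/mol. The barrier is that of one starting conformer.

And where does the step come out? The two sides differ by a -56.6 kcal/mol reaction energy, between the isolated, relaxed molecules of the two sides.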